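Start with the groups that sit on and next to the reacting atoms, as drawn: `[H]/N=[CH:4]\[C:1](=N/[H])[C:8](C)=[CH2:2]>>[H]/N=[CH:4]\[CH2:2][C:8](C)=[C:1]=N`. A class means here the same pattern of bonds that form, break or change their order, between the same elements; its members are steps of two public data sets, computed anew.

What sits on each reacting atom? C1 carries a doubly bonded nitrogen with one hydrogen on it, and C1 has no hydrogen of its own. Its two carbon neighbours are C4 and C8. C4 belongs to a second imine group: it bears one hydrogen and a doubly bonded nitrogen, and that nitrogen also carries one hydrogen. C8 bears a methyl group, has no hydrogen, and stands in a double bond to C2. C2 is a methylene end with two hydrogens. You are looking, then, at two imine groups on the neighbouring carbons C1 and C4, with an isopropenyl group on C1.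

Which bonds change? C4 changes its carbon partner: the C1-C4 bond breaks and the new C4-C2 bond forms in the same step. Two further bonds change their order: C1-C8 rises to a double bond, and C8-C2 drops to a single bond. Does any hydrogen change its place? No: each hydrogen stays on its atom, and both nitrogens keep their double bonds to carbon. The reacting atoms C1, C4, C2 and C8 form a ring of four atoms at the saddle point.

What is new in the product? A methylene link, C2, now stands between the imine carbon C4 and C8, and two cumulated double bonds run from C8 through C1 to the nitrogen.

Electronic energies in the gas phase, barriers from the minimum at the reactant end of the path; both levels on geometries from B3LYP-D3(BJ)/def2-SVP. Between B3LYP/def2-SVP and B3LYP-D3(BJ)/def2-SVP this step's barrier moves by -0.1 kcal/mol: from 86.7 kcal/mol to 86.6 kcal/mol. That move has a median of -0.4 kcal/mol in its class (808 steps computed alike) and runs from -1.4 kcal/mol to +0.4 kcal/mol in eight of ten: this step lies inside that span. The class's median move, -0.4 kcal/mol, is small: what counts on a next step of this class computed alike is the allowance: the barrier at B3LYP/def2-SVP with the median added came within 1.0 kcal/mol of the barrier at B3LYP-D3(BJ)/def2-SVP in eight of ten or more of these steps. For this step too the sum came within the allowance: 86.3 kcal/mol, 0.3 kcal/mol from its barrier at B3LYP-D3(BJ)/def2-SVP; without the median added the miss is 0.1 kcal/mol; this step is itself among the 808 steps counted.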